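`CC/[C:7](=[N:8]\C)[O:4][c:1]1ccccc1>>CC[C:7]([N:8](C)[c:1]1ccccc1)=[O:4]`

`C/[N:8]=[C:7](\C(F)(F)F)[O:4][c:1]1ccccc1>>C[N:8]([C:7](C(F)(F)F)=[O:4])[c:1]1ccccc1`

Read from left to right, both reactions drawn here are of one class: each is a Chapman rearrangement.

Both reactions share one reacting frame. In each reactant, C7 carries O4 by a single bond and N8 by a double bond; O4 bears a phenyl ring through its ring carbon C1, and N8 bears a methyl group, which makes each reactant a phenyl imidate. The ethyl member and the trifluoromethyl member undergo the same bond changes: C1-N8 forms and C1-O4 breaks, which passes the phenyl ring from O4 to N8. C7-N8 drops to a single bond, and O4-C7 rises to a double bond. The one group that differs stands on C7: an ethyl group in the ethyl member, a trifluoromethyl group in the trifluoromethyl member. C7 keeps its three neighbours throughout, and its bonds to two of them, O4 and N8, change order; the varied group is attached directly to this atom by a single bond on both sides of the reaction. The products are tertiary amides, with O4 as the carbonyl oxygen on C7 and with N8 carrying the methyl group, the phenyl ring and C7. The ethyl member gives a propanamide, the trifluoromethyl member a trifluoroacetamide.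

Both kinds of energy rest on the geometries computed at B3LYP-D3(BJ)/def2-SVP, and the harmonic frequencies are computed there too; two barriers that lie 1.0 kcal/mol or less apart count as too close to call; every barrier below is computed at B3LYP-D3(BJ)/def2-SVP in the gas phase; both members' barriers are counted from the reactant at its lowest located minimum; the zero-point-corrected energy is the electronic energy plus the zero-point energy of the harmonic vibrations.

The ethyl member's barrier stands at 40.5 kcal/mol and the trifluoromethyl member's at 43.7 kcal/mol in electronic energy, a gap of 3.2 kcal/mol with the ethyl member as the lower.

In the zero-point-corrected energy, the ethyl member has a barrier of 38.8 kcal/mol and the trifluoromethyl member one of 41.9 kcal/mol; the ethyl member's is the lower by 3.1 kcal/mol.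

With the change of the kind of energy the ethyl member's barrier moves by -1.7 kcal/mol and the trifluoromethyl member's by -1.8 kcal/mol; with its sign, as the trifluoromethyl member's barrier less the ethyl member's, the gap reads +3.2 kcal/mol and then +3.1 kcal/mol: a move of 0.1 kcal/mol.

Among 178 counted pairs that 132 reactions of the class form, a gap moves by 0.2 kcal/mol in the median where a barrier moves by 1.6 kcal/mol (sizes alone), and by 0.3 kcal/mol or less in eight pairs of ten; of the 99 pairs whose gap is called in electronic energy, the order in the zero-point-corrected energy is the same in 86, the reverse in none and too close to call in 13; this pair is one of those counted.

Should a further pair of this class come up, the estimate of the gap in the zero-point-corrected energy is the gap in electronic energy, to within 0.3 kcal/mol in eight cases of ten; a single barrier is another matter: its median move, 1.6 kcal/mol, is at least twice the gap's, 0.2 kcal/mol; what is counted is what the change of the kind of energy does to a pair's gap, not the error of the harmonic treatment.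

For this pair the gap's move is 0.1 kcal/mol: within the 0.3 kcal/mol that covers eight cases of ten; and the order stands: the lower barrier is the ethyl member's in electronic energy and in the zero-point-corrected energy.

How often such an estimate holds was counted on some computed cases of the class; for further cases it may hold less often.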